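On the left of `CC(C)C[n:4]1[n:8][n:7][c:5](C(F)(F)F)[n:1]1>>CC(C)C[N-:4][N+:1]#[C:5]C(F)(F)F.[N:8]#[N:7]`, two groups sit on the ring: an isobutyl group on N4 and a trifluoromethyl group on C5. As drawn, from left to right, this step is a loss of dinitrogen from a 2,5-disubstituted tetrazole to a nitrile imine. The tetrazole ring has five atoms, four nitrogens and one carbon. Going around it, the atoms run N4, N8, N7, C5, N1, and N1 closes back onto N4. The isobutyl group is joined to N4 through its methylene carbon, and the ring neighbours of N4 are N8 and N1. The trifluoromethyl group is joined to C5 through a carbon-carbon bond, and the ring neighbours of C5 are N7 and N1. N1, N7 and N8 carry no substituent and no hydrogen, and C5 carries no hydrogen. The reactant is drawn neutral, with no formal charge on any atom.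

Two ring bonds break in this step: C5-N7 and N4-N8. These are the two bonds that tie N8 and N7 to the rest of the ring. One molecule gives two. On the right, N8 and N7 are bonded to each other alone, as dinitrogen, with N8-N7 drawn as a triple bond. The other product is an open chain with no ring left in it: C5-N1 is drawn as a triple bond, N1 bears a formal positive charge, and N4 bears a formal negative charge and keeps its isobutyl group. N1 and N4 stay bonded to each other, and the trifluoromethyl group stays on C5. No bond inside either group changes.

In this class one molecule passes through the saddle point; level, geometries and harmonic frequencies: B3LYP-D3(BJ)/def2-SVP, gas phase; both barriers count from the reactant at its lowest located minimum. The energy that vibrations keep at absolute zero, the zero-point energy, differs between starting point and saddle point: that difference is added. 45.5 kcal/mol in electronic energy, 41.7 kcal/mol with zero-point energy: a correction of -3.8 kcal/mol. Over 197 counted reactions of the class: a median of -3.7 kcal/mol, -3.9 kcal/mol to -3.6 kcal/mol for four in five. Among these reactions a correction of -3.7 kcal/mol brought the electronic barrier to the one with zero-point energy, within a margin of 0.2 kcal/mol, in at least four cases in five. Here: 45.5 kcal/mol less 3.7 kcal/mol leaves 41.8 kcal/mol, against 41.7 kcal/mol computed: 0.1 kcal/mol apart, inside the margin.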